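`O=[C:6]=[C:7](F)F.CO[C:5]#[CH:2]>>CO[C:5]1=[CH:2][C:6](=O)[C:7]1(F)F`

`O=[C:6]=[C:7](F)F.Cl[C:5]#[CH:2]>>O=[C:6]1[C:7](F)(F)[C:5](Cl)=[CH:2]1`

Taken from left to right as drawn, each of the two reactions is a [2+2] cycloaddition of a ketene with an alkyne to a cyclobutenone.

Same in both the methoxy member and the chloro member: the left-hand side pairs one ketene, with C6 as its carbonyl carbon and C7 carrying two fluorines, with a terminal alkyne, C2 being the end that carries hydrogen and C5 the other alkyne carbon. The right-hand side of each is one molecule, a ring of four carbons with a ketone in it. Two bonds form, C7-C5 and C6-C2, and neither is there on the left. Nothing is gone outright as drawn: C7-C6 drops to a single bond, and C2-C5 goes from triple to double. The one changed group: methoxy in the methoxy member, bound to C5 through its oxygen, and chloro in the chloro member, also on C5. On the left it sits on an alkyne carbon, on the right on a ring carbon, and on both sides that carbon is C5, an atom whose bonds change.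

Right-hand side less left-hand side, taken between the separate, relaxed molecules of the two sides: that is either member's reaction energy; reactants and products keep the structures optimised at B3LYP-D3(BJ)/def2-SVP, where their harmonic frequencies are computed as well; reaction energies are ranked with their signs, the more negative being the lower, and not ranked at 1.0 kcal/mol or less apart; what is compared throughout is the reaction energy at B3LYP-D3(BJ)/def2-SVP in the gas phase; in the free energies the temperature is 298.15 K and each molecule is an ideal gas at 1 atm; a product that is one molecule has less free motion than the two reactants had, and only the free energy counts that loss of entropy.

Taken in electronic energy, the reaction energy is -86.3 kcal/mol in the methoxy member's case and -78.0 kcal/mol in the chloro member's; the difference comes to 8.3 kcal/mol, and the lower value belongs to the methoxy member.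

The methoxy member's reaction energy in free energy amounts to -69.0 kcal/mol, the chloro member's to -62.4 kcal/mol: the methoxy member is lower in reaction energy by 6.6 kcal/mol.

The difference, the chloro member's reaction energy less the methoxy member's, is what a formal exchange would cost or give: the chloro member's reaction forwards together with the methoxy member's backwards.

On going from electronic energy to free energy the reaction energy of the methoxy member shifts by +17.3 kcal/mol, the one of the chloro member by +15.6 kcal/mol: the difference goes from +8.3 kcal/mol to +6.6 kcal/mol, a change of 1.7 kcal/mol.

In this class, where 83 pairs of 74 reactions are counted, this change of the kind of energy shifts a reaction energy by 15.9 kcal/mol and the difference within a pair by 0.7 kcal/mol, median sizes; in eight pairs out of ten the difference changes by at most 1.4 kcal/mol; a lower member can be named in electronic energy in 77 pairs: in free energy the same member is lower in 70, the other in none, and the call is too close in 7; this pair is one of the pairs counted for the class.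

On a further pair from this class, the difference in electronic energy serves as the estimate in free energy, to within 1.4 kcal/mol eight times out of ten; the lower member stays the lower in 70 of 77 pairs that can be ranked; one reaction energy alone shifts by 15.9 kcal/mol in the median, at least double the 0.7 kcal/mol of a difference; the 1.4 kcal/mol reflects how the differences scatter, not how accurate the harmonic treatment is.

Carried over unchanged, this pair's difference would be off by 1.7 kcal/mol, outside the 1.4 kcal/mol allowed; the ranking is the same both times: the methoxy member lies lower in electronic energy and in free energy.

How often such an estimate holds was counted on some computed cases of the class; for further cases it may hold less often.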